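`[C-:4]#[O+:6].C=C[C:8](=O)[N:2](C)O`

Two bonds have to form, C8-C4 and N2-C4, and one has to break, N2-C8. The step is `[C-:4]#[O+:6].C=C[C:8](=O)[N:2](C)O>>C=C[C:8](=O)[C:4](=[O:6])[N:2](C)O`. In the amide partner `C=C[C:8](=O)[N:2](C)O`, the carbonyl carbon C8 carries a vinyl group and is joined directly to N2, which bears a methyl group and a hydroxy group. Carbon monoxide, `[C-:4]#[O+:6]`, brings C4 and O6, with a formal negative charge on C4 and a formal positive charge on O6. In the product `C=C[C:8](=O)[C:4](=[O:6])[N:2](C)O`, both formal charges are gone, and C4 stands between C8 and N2 as a second carbonyl carbon. The C4-O6 link is drawn as a triple bond in carbon monoxide and as a double bond in the product. At the saddle point, three of the four labelled atoms form a ring, and a bond that changes lies outside it.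

The saddle point and the minima on both sides were optimised at B3LYP-D3(BJ)/def2-SVP, and every other level here is a single point on those geometries. How high is this saddle point above the separated molecules, and how far does that number differ from level to level? For the energies, unless something else is named, an energy here is an electronic energy at B3LYP-D3(BJ)/def2-SVP in the gas phase, and a barrier is counted from the separated molecules.

The first single-point level keeps the basis set of the geometry's own level: in electronic energy in the gas phase, the change from B3LYP-D3(BJ)/def2-SVP to B3LYP/def2-SVP//B3LYP-D3(BJ)/def2-SVP raises the barrier, counted from the separated molecules, by 3.9 kcal/mol. The next level differs in both functional and basis set: in electronic energy in the gas phase, the change from B3LYP-D3(BJ)/def2-SVP to M06-2X/def2-TZVP//B3LYP-D3(BJ)/def2-SVP raises the barrier, counted from the separated molecules, by 6.5 kcal/mol. The last level also differs in both: in electronic energy in the gas phase, the change from B3LYP-D3(BJ)/def2-SVP to ωB97M-V/def2-TZVP//B3LYP-D3(BJ)/def2-SVP raises the barrier, counted from the separated molecules, by 6.1 kcal/mol.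

The barriers themselves come in the same order of levels, opening with the geometry's own. Keeping the structures of the saddle point and of the minima on both sides as B3LYP-D3(BJ)/def2-SVP gave them, the barrier in electronic energy above the separated molecules in the gas phase is 51.5 kcal/mol at B3LYP-D3(BJ)/def2-SVP, 55.5 kcal/mol at B3LYP/def2-SVP, 58.1 kcal/mol at M06-2X/def2-TZVP and 57.7 kcal/mol at ωB97M-V/def2-TZVP.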